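How close can somebody get to this transition state from the drawn structures alone, and how far off does that person land?

Let us take it slowly and begin with what the forecaster had. It could see the drawn reaction: `C/[CH:9]=[CH:6]/c1cccc(C#N)c1.C[C:10](=[O:3])[O:7][OH:4]>>C[C@H:9]1[C@H:6](c2cccc(C#N)c2)[O:4]1.C[C:10]([OH:3])=[O:7]`. It could also see which bonds change, the level, the medium and what was being asked. It could see no number of the calculation.

As drawn, from left to right, this step is an epoxidation of an alkene by a peracid (the Prilezhaev reaction).

Partner A is `C/[CH:9]=[CH:6]/c1cccc(C#N)c1`, which bears C6 and C9, and partner B is `C[C:10](=[O:3])[O:7][OH:4]`, which bears O3, O4, O7, H4 and C10.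

Now read the drawing atom by atom. In partner A, C9 and C6 share the double bond. C9 carries a methyl group, and C6 carries the ring with its cyano group in the meta position. In partner B, C10 carries a methyl group and the carbonyl oxygen O3, and it is also joined to O7. O7 is joined to O4, and O4 carries H4.

The two sides of the drawing tell us which bonds must change. C9-O4 and C6-O4 form, H4-O3 forms, O4-H4 breaks and O4-O7 breaks. In the same drawing, O7-C10 rises to a double bond, while C10-O3 and C9-C6 each drop to a single bond. One drawn product carries a three-membered ring. The other has its hydrogen on the former carbonyl oxygen.

With only that in hand, a forecast can begin. The forecaster reasoned that the alkene should be nucleophilic enough to attack the electrophilic O4. It thought that the cyano group on the ring should retard that attack slightly. It reasoned that the methyl group on C9 should help. From these opposing influences the forecaster inferred one figure for the barrier.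

The geometry came next. The forecaster reasoned that O4 should lean toward C9. It expected C6-O4 to come out a bit longer than C9-O4, and it guessed a length for C6-O4 on that ground. The forecaster expected O4-O7 to be stretched beyond its equilibrium length yet only partly cleaved. The forecaster assumed that the alkene would still be largely intact at the saddle point. The forecaster concluded that the transition state should be early.

Now we can open the calculation. It locates a saddle point with a single imaginary frequency of 448i cm-1, and the path runs in one stage.

For the height of the climb, energies are given in electronic energy at ωB97M-V/def2-TZVP//B3LYP-D3(BJ)/def2-SVP in the gas phase and a barrier is counted from the separated molecules, unless something else is named. Keeping the structures of the saddle point and of the minima on both sides as B3LYP-D3(BJ)/def2-SVP gave them, the barrier in electronic energy above the separated molecules in the gas phase is 11.3 kcal/mol at B3LYP-D3(BJ)/def2-SVP, 12.7 kcal/mol at B3LYP-D3(BJ)/def2-TZVP, 24.8 kcal/mol at M06-2X/6-311+G(d,p), 22.0 kcal/mol at ωB97X-D/def2-SVP and 23.4 kcal/mol at ωB97M-V/def2-TZVP. The blind forecast of 14.0 kcal/mol for the barrier in electronic energy above the separated molecules at ωB97M-V/def2-TZVP//B3LYP-D3(BJ)/def2-SVP in the gas phase lies 9.4 kcal/mol under the calculated value. The drawn step as a whole comes to a reaction energy of -50.8 kcal/mol in electronic energy between the separate, relaxed molecules of the two sides at ωB97M-V/def2-TZVP//B3LYP-D3(BJ)/def2-SVP in the gas phase.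

Let us turn to the geometry of the saddle point. For the two carbon-oxygen bonds, the optimised structure has C9-O4 measuring 1.96 Å at the transition state and C6-O4 measuring 2.24 Å. The forecast of 2.10 Å for C6-O4 is 0.14 Å shorter than the calculated value and counts as a hit. For scale, the path ends with C9-O4 measuring 1.44 Å at the product end of the path and C6-O4 measuring 1.43 Å.

On the peroxide side, the path starts with O4-O7 measuring 1.43 Å at the reactant end of the path, and the saddle point has O4-O7 measuring 1.83 Å at the transition state. The forecast of 1.85 Å for O4-O7 is 0.02 Å longer than the calculated value and counts as a hit.

Then there is the hydrogen, which moves in the same step. Around it, H4-O3 at the transition state, 1.64 Å, is longer than O4-H4, 1.01 Å. Along the path H4-O3 and O4-H4 change together.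

Lengths are one measure, and the electrons give us another. For what comes next, by bond order is meant the Wiberg bond order in the IAO basis, by charge the IAO charge, at B3LYP-D3(BJ)/def2-SVP. The alkene end of the path begins with -0.11 e on C9 at the reactant end of the path and reaches 0.00 e on C9 at the transition state. On the peroxide side, the path begins with -0.15 e on O7 at the reactant end of the path and reaches -0.33 e on O7 at the transition state.

How far has each bond come on its way? Take the alkene carbons first: C9-O4 has covered 39% of the way to its product bond order, and C6-O4 has covered 24% of the way to its product bond order. Next comes the peroxide bond: O4-O7 has covered 47% of the way to its product bond order. For the hydrogen, H4-O3 has covered 14% of the way to its product bond order, and O4-H4 has covered 10% of the way to its product bond order. On average the several forming and breaking bonds stand at 27% of their change in bond order. The blind forecast that the transition state would be early holds: the transition state is early.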